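Two molecules meet here, each carrying an amino group: `C/[N:9]=[N:10]/[NH2:6].C[CH2:7][CH:1](N)[CH3:8]>>N[CH:1]=[CH2:8].C[CH3:7].[H]/[N:6]=[N:10]/[NH:9]C`. In `C/[N:9]=[N:10]/[NH2:6]` a methyl group sits on N9, N9 is doubly bonded to N10, and N10 carries the amino nitrogen N6 with its hydrogen H6. In `C[CH2:7][CH:1]([CH3:8])N` C1 bears an amino group and two carbon neighbours: the methyl carbon C8, which holds H8, and the methylene carbon C7, which carries a further methyl group.

As drawn, three bonds break: N6-H6, C8-H8 and C1-C7. Two bonds form: C7-H6 and H8-N9. N6-N10 rises to a double bond, N10-N9 drops to a single bond, and C1-C8 rises to a double bond. The products are `[CH2:8]=[CH:1]N`, `C[CH3:7]` and `[H]/[N:6]=[N:10]/[NH:9]C`. At the saddle point the reacting atoms form a ring of eight atoms: C7, H6, N6, N10, N9, H8, C8 and C1.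

The saddle point and the minima on both sides were optimised at B3LYP-D3(BJ)/def2-SVP in the gas phase. The levels B3LYP/def2-SVP and M06-2X/def2-TZVP are single points on those geometries. What does each change of level do to the barrier? How high is the barrier at each of the three levels, and how large is the reaction energy?

In what follows, energies are given in electronic energy at B3LYP-D3(BJ)/def2-SVP in the gas phase, unless something else is named, and a barrier is counted from the separated molecules. The shifts come first. In electronic energy in the gas phase, the change from B3LYP-D3(BJ)/def2-SVP to B3LYP/def2-SVP//B3LYP-D3(BJ)/def2-SVP raises the barrier, counted from the separated molecules, by 5.8 kcal/mol. Turning to the remaining single point, in electronic energy in the gas phase, the change from B3LYP-D3(BJ)/def2-SVP to M06-2X/def2-TZVP//B3LYP-D3(BJ)/def2-SVP raises the barrier, counted from the separated molecules, by 11.7 kcal/mol.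

Now the barriers themselves. The calculation assigns this step a barrier in electronic energy above the separated molecules at B3LYP-D3(BJ)/def2-SVP in the gas phase that comes to 65.5 kcal/mol. The first single point yields a barrier in electronic energy above the separated molecules at B3LYP/def2-SVP//B3LYP-D3(BJ)/def2-SVP in the gas phase that comes to 71.3 kcal/mol. The second single point yields a barrier in electronic energy above the separated molecules at M06-2X/def2-TZVP//B3LYP-D3(BJ)/def2-SVP in the gas phase that comes to 77.1 kcal/mol.

The reaction energy remains. The optimised structures give a 20.7 kcal/mol reaction energy in electronic energy between the separate, relaxed molecules of the two sides at B3LYP-D3(BJ)/def2-SVP in the gas phase. The first single point returns a 16.8 kcal/mol reaction energy in electronic energy between the separate, relaxed molecules of the two sides at B3LYP/def2-SVP//B3LYP-D3(BJ)/def2-SVP in the gas phase. The second single point returns a 21.3 kcal/mol reaction energy in electronic energy between the separate, relaxed molecules of the two sides at M06-2X/def2-TZVP//B3LYP-D3(BJ)/def2-SVP in the gas phase.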